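I start at the reactant end, with both partners intact and every bond as drawn. The reaction in full is `C1CC1[N+:4](=[CH2:5])[O-:7].C/[N:1]=[CH:9]/CCC#N>>C[N:1]1[O:7][N:4](C2CC2)[CH2:5][C@@H:9]1CCC#N`. As drawn, from left to right, this step is a 1,3-dipolar cycloaddition of a nitrone to an imine. This way round is one of two ways in which these two partners could add; calculation alone does not settle which way such partners take in an experiment.

Now I read the atoms. N4 is the middle atom of the nitrone. It is double-bonded to C5, singly bonded to O7, and carries a three-membered carbon ring. N4 has the formal plus charge. O7 has the formal minus charge. C5 is a methylene end. In the imine, N1 carries a methyl group and is double-bonded to C9. C9 carries one hydrogen and a chain of two methylene units that ends in the cyano group.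

Next I count what must change. Two bonds form: C5-C9 and O7-N1. C5-N4 drops to a single bond. C9-N1 drops to a single bond. The new ring of the drawn product holds N1, O7, N4, C5 and C9, five atoms in all. O7 sits between N1 and N4 in that ring. C5 and C9 are its two carbons. In the drawn product, N4 and O7 carry no formal charge. The transition state on this path is endo: the methyl group on N1 points to the side of N4.

I fix my terms before I go on. Unless something else is named, barriers are counted from the complex of the two partners and given in electronic energy, in the gas phase, at B3LYP-D3(BJ)/def2-SVP. The bond orders are of Wiberg's kind, in the IAO basis.

Now I watch two pairs of atoms: C5 with C9, and O7 with N1. 4% into the stretch of the path in which the bonds change, the electronic energy at B3LYP-D3(BJ)/def2-SVP in the gas phase stands at 13.4 kcal/mol above the complex of the two partners; C5-C9 is 2.61 Å long (bond order 0.07), O7-N1 is 2.58 Å long (0.04).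

How high does the climb go? The calculation finds a barrier that comes to 29.6 kcal/mol above the complex of the two partners, in electronic energy at B3LYP-D3(BJ)/def2-SVP in the gas phase. Beside it stands a barrier that comes to 33.7 kcal/mol above the complex of the two partners, in electronic energy at ωB97M-V/def2-TZVP//B3LYP-D3(BJ)/def2-SVP in the gas phase.

The path runs in one stage. Where does the transition state lie? 53% of the stretch of the path in which the bonds change lies before the transition state. And how far have the forming bonds come there? The two forming bonds have made 48% of their change in bond order at the transition state, on average: by that measure (under 40% early, over 60% late) it is central; where it lies on the way, in per cent of the stretch, is another measure.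

Now C5-C9 against O7-N1. Do these two change together or one after the other? Along the path C5-C9 changes before O7-N1. Which of them has come further at the transition state? At the transition state, C5-C9 is further along than O7-N1. I place each bond on the stretch. C5-C9 has made half of its change by 47% of the stretch of the path in which the bonds change. O7-N1 has made half of its change by 66% of that stretch.

I keep my eye on the same two pairs, C5 with C9 and O7 with N1. 98% into the stretch of the path in which the bonds change, the electronic energy at B3LYP-D3(BJ)/def2-SVP in the gas phase stands at 18.5 kcal/mol above the complex of the two partners; C5-C9 is 1.57 Å long (bond order 0.94), O7-N1 is 1.60 Å long (0.82). From the point at 98% of that stretch the energy has 3.8 kcal/mol yet to fall to the minimum at the product end of the path. The calculation gives a reaction energy of 14.7 kcal/mol between the minima at the two ends of the path, in electronic energy at B3LYP-D3(BJ)/def2-SVP in the gas phase.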